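What has to be made and what has to be broken in `c1ccc(-[c:2]2[cH:1]cc[c:11]([O:4][CH2:9][CH:8]=[CH2:10])[cH:3]2)cc1>>C1=C[CH:1]=[C:2](c2ccccc2)[C@@H:3]([CH2:10][CH:8]=[CH2:9])[C:11]1=[O:4]`? C3-C10 has to form and O4-C9 has to break. The drawing settles that much, and it settles the neighbours as well. O4 is the ether oxygen on C11, and C9 is the methylene end of the allyl group that carries it, with C8 in the middle and C10 at the other methylene end. C3 is the ring carbon between C11 and C2, and C2 bears the phenyl group. C11-O4 rises to a double bond, C9-C8 rises to a double bond and C1-C2 rises to a double bond, while C3-C11, C2-C3 and C8-C10 each drop to a single bond. In the product C3 holds both its hydrogen and C10.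

As drawn, from left to right, this step is a Claisen-type [3,3]-sigmatropic rearrangement of an allyl vinyl or allyl aryl ether, sulfide or amine.

Where was the saddle point found? It and the minima on both sides were optimised at B3LYP-D3(BJ)/def2-SVP, and each other level named from now on is a single point on those geometries. The optimised saddle point has a chair ring of six atoms: C3, C11, O4, C9, C8 and C10.

Two things remain to be known. How high does that saddle point stand, and how far does the number differ from level to level? What energy separates the two ends of the path?

First, the terms of the count: the level is B3LYP-D3(BJ)/def2-SVP in the gas phase, the energies are given in electronic energy and a barrier is counted from the reactant at its lowest located minimum, unless something else is named. The calculation gives a barrier of 33.6 kcal/mol at B3LYP-D3(BJ)/def2-SVP in the gas phase, in electronic energy, above the reactant at its lowest located minimum. For the two ends of the path there is a reaction energy of 9.1 kcal/mol at B3LYP-D3(BJ)/def2-SVP in the gas phase, in electronic energy, between the reactant and the product, each at its lowest located minimum.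

Does a second level give those numbers too? Next by name comes B3LYP/def2-SVP, with the same basis set. The saddle point now comes out with a barrier of 37.4 kcal/mol at B3LYP/def2-SVP//B3LYP-D3(BJ)/def2-SVP in the gas phase, in electronic energy, above the reactant at its lowest located minimum. The ends of the path are separated by a reaction energy of 12.3 kcal/mol at B3LYP/def2-SVP//B3LYP-D3(BJ)/def2-SVP in the gas phase, in electronic energy, between the reactant and the product, each at its lowest located minimum. How large is the shift? With B3LYP-D3(BJ)/def2-SVP as the reference, B3LYP/def2-SVP//B3LYP-D3(BJ)/def2-SVP gives a barrier, counted from the reactant at its lowest located minimum, that is 3.8 kcal/mol higher, in electronic energy in the gas phase.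

One level remains to check, M06-2X/def2-TZVP, and the same questions go to it. For the saddle point it has a barrier of 40.8 kcal/mol at M06-2X/def2-TZVP//B3LYP-D3(BJ)/def2-SVP in the gas phase, in electronic energy, above the reactant at its lowest located minimum. For the ends of the path it has a reaction energy of 11.6 kcal/mol at M06-2X/def2-TZVP//B3LYP-D3(BJ)/def2-SVP in the gas phase, in electronic energy, between the reactant and the product, each at its lowest located minimum. And the shift? With B3LYP-D3(BJ)/def2-SVP as the reference, M06-2X/def2-TZVP//B3LYP-D3(BJ)/def2-SVP gives a barrier, counted from the reactant at its lowest located minimum, that is 7.2 kcal/mol higher, in electronic energy in the gas phase.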